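`[CH2:2]=[N+:9]=[N-:8].O=[N+]([O-])c1ccc(C[C:4]#[CH:1])cc1`

You have two bonds to make here, C2-C4 and N8-C1, and you read them off this reaction: `[CH2:2]=[N+:9]=[N-:8].O=[N+]([O-])c1ccc(C[C:4]#[CH:1])cc1>>O=[N+]([O-])c1ccc(C[C:4]2=[CH:1][N:8]=[N:9][CH2:2]2)cc1`. As drawn, from left to right, this step is a 1,3-dipolar cycloaddition of a diazo compound to an alkyne. What do you have on the left? One partner is diazomethane, `[CH2:2]=[N+:9]=[N-:8]`, a chain of three atoms: C2 with its two hydrogens, then the central N9 with a formal plus charge, then the terminal N8 with a formal minus charge. The other partner is `[CH:1]#[C:4]Cc1ccc([N+](=O)[O-])cc1`, a benzene ring with a nitro group para to a methylene group, and that methylene group carries the alkyne. Within the alkyne, C4 is the inner carbon, bonded to the methylene group, and C1 is the end carbon with one hydrogen. And on the right? The product, `O=[N+]([O-])c1ccc(C[C:4]2=[CH:1][N:8]=[N:9][CH2:2]2)cc1`, is a single molecule with a five-membered ring of three carbons and two adjacent nitrogens. What sits at each end of the new bonds? C2-C4 joins the carbon with two hydrogens to the alkyne carbon with the methylene group, and N8-C1 joins the bare terminal nitrogen to the carbon with one hydrogen. Is anything broken outright? No link between two atoms is lost: C2-N9 drops to a single bond, and C4-C1 drops to a double bond. What has become of the formal charges on N9 and N8? They are gone, and both nitrogens are neutral ring atoms in the product. By reaction energy is meant the difference between the separate, relaxed molecules of the two sides; one set of geometries, optimised at B3LYP-D3(BJ)/def2-SVP, serves both levels; electronic energies in the gas phase are used throughout. At B3LYP/def2-SVP this step's reaction energy is -48.8 kcal/mol; at B3LYP-D3(BJ)/def2-SVP it is -54.3 kcal/mol, a shift of -5.5 kcal/mol. For this class (479 counted steps), the shift has its median at -7.3 kcal/mol; -9.5 kcal/mol to -5.5 kcal/mol holds eight of ten; among those counted, this step lies at the upper end of that span. Given a further step of the class, the reaction energy at B3LYP-D3(BJ)/def2-SVP is estimated as the one at B3LYP/def2-SVP less 7.3 kcal/mol, allowing 2.2 kcal/mol (how far that span reaches from its median); the margin tells how well the one level can stand in for the other in this class, not how accurate either is. Applied to this step, the rule turns -48.8 kcal/mol into -56.1 kcal/mol (less 7.3 kcal/mol), where B3LYP-D3(BJ)/def2-SVP gives -54.3 kcal/mol, 1.8 kcal/mol away, inside the margin.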